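The ethyl member is drawn as `CC/[C:6](C)=[S+:1]/[O-:7].COC(=O)[CH:3]=[CH2:8]>>CC[C@@:6]1(C)[S:1][O:7][C@H:3](C(=O)OC)[CH2:8]1`, and the cyanomethyl member as `C/[C:6](CC#N)=[S+:1]\[O-:7].COC(=O)[CH:3]=[CH2:8]>>COC(=O)[C@H:3]1[O:7][S:1][C@:6](C)(CC#N)[CH2:8]1`. The two reactions shown share their class: either one, taken from left to right as drawn, is a 1,3-dipolar cycloaddition of a sulfine (a thiocarbonyl oxide) to an alkene.

The ethyl member and the cyanomethyl member take the same alkene, which has an ester group on C3 and a methylene end at C8, and in both a methyl group stands on C6 of the sulfine. On the left-hand side of each reaction stand two separate molecules: that alkene, with its C8-C3 double bond, and the sulfine, in which C6 is double-bonded to S1, S1 carries a positive formal charge and O7, bound to S1, a negative one. The right-hand side holds one neutral molecule, a five-membered ring running through C6, S1, O7, C3 and C8. Two bonds are new there: C6-C8 forms between the sulfine carbon and the methylene end, and O7-C3 forms between the sulfine oxygen and the carbon with the ester group. C6-S1 drops to a single bond, and C8-C3 drops to a single bond. The one group that is changed stands on C6, an atom whose bonds change, on both sides of the reaction: an ethyl group in the ethyl member, a cyanomethyl group in the cyanomethyl member. Within the cyanomethyl group, a methylene carbon is bound to C6, and the cyano group stands beyond that methylene carbon.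

The structures of reactants and products were optimised once, in the gas phase, and both media use them; neither the kind of energy nor the level changes: each number is an electronic reaction energy at B3LYP-D3(BJ)/def2-SVP; which member has the lower, that is the more negative, reaction energy is said only for differences above 1.0 kcal/mol; right-hand side less left-hand side, taken between the separate, relaxed molecules of the two sides: that is either member's reaction energy. In the gas phase the ethyl member shows a reaction energy of -34.6 kcal/mol, the cyanomethyl member one of -36.9 kcal/mol; the two differ by 2.3 kcal/mol, with the cyanomethyl member the lower. The ethyl member's reaction energy in a conductor-like polarizable continuum model of toluene amounts to -32.9 kcal/mol, the cyanomethyl member's to -35.6 kcal/mol, so that the cyanomethyl member lies 2.7 kcal/mol lower. Run the cyanomethyl member's reaction forwards and the ethyl member's backwards, on paper: the energy of that exchange is the cyanomethyl member's reaction energy less the ethyl member's. As the medium changes, the ethyl member's reaction energy shifts by +1.7 kcal/mol, the cyanomethyl member's by +1.3 kcal/mol; the difference was -2.3 kcal/mol and becomes -2.7 kcal/mol: a change of 0.4 kcal/mol. The count for this class covers 480 pairs built from 376 reactions: by size, reaction energies shift by 1.8 kcal/mol in the median and differences change by 0.3 kcal/mol; eight in ten differences change by no more than 0.5 kcal/mol; 374 pairs can be ranked in the gas phase, and in the conductor-like model of toluene the ranking is unchanged in 364, reversed in none and lost, as too close, in 10; that count includes this pair. On a further pair from this class, no correction is applied: the difference in the gas phase is taken over in the conductor-like model of toluene, and eight times out of ten that misses by 0.5 kcal/mol or less; the ranking is kept in 364 of 374 ranked pairs; for a single reaction energy the median shift is 1.8 kcal/mol, two times the difference's 0.3 kcal/mol or more; whether the continuum model is right in itself, these counts do not say. This pair's own difference changes by 0.4 kcal/mol between the two settings, within the rule's 0.5 kcal/mol; in the gas phase as in the conductor-like model of toluene, the lower reaction energy belongs to the cyanomethyl member.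

How often such an estimate holds was counted on some computed cases of the class; for further cases it may hold less often.

Oxidised sulfur needs a larger basis than def2-SVP. B3LYP-D3(BJ)/def2-SVP puts the gas-phase reaction energies too low: on the same geometries ωB97M-V/def2-TZVP gives -27.6 kcal/mol for the ethyl member and -30.5 kcal/mol for the cyanomethyl member.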